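`C[C:2]1=[CH:8][CH:6]=[CH:4]C1.FC(F)[CH:5]=[O:7]`

Start with a ring of six reacting atoms at the exo saddle point: C2, C8, C6, C4, O7 and C5. Where do you find those atoms in the molecules? Here is the reaction as drawn: `C[C:2]1=[CH:8][CH:6]=[CH:4]C1.FC(F)[CH:5]=[O:7]>>C[C@:2]12C[C@H:4]([CH:6]=[CH:8]1)[O:7][C@H:5]2C(F)F`. Now read the drawing. In `C[C:2]1=[CH:8][CH:6]=[CH:4]C1`, a methylene carbon links C2 and C4 in a five-membered ring, and C2 carries the methyl group. C2 and C4 are the two ends of the diene. In `[O:7]=[CH:5]C(F)F`, C5 and O7 share the double bond, and C5 carries the difluoromethyl group.

What has to change? C2-C5 forms, and C4-O7 forms. C2-C8 and C6-C4 each drop to a single bond, C8-C6 rises to a double bond, and C5-O7 drops to a single bond. As drawn, from left to right, this step is a hetero-Diels-Alder reaction of a diene with a heterodienophile.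

Where do the structures come from? The saddle point and the minima on both sides were optimised at B3LYP-D3(BJ)/def2-SVP, and every other level here is a single point on those geometries. So you have two open questions. How high is the barrier at each level? And how far does each number lie from the one at the geometry's own level?

The setting, unless another is named: electronic energy, B3LYP-D3(BJ)/def2-SVP, the gas phase, with a barrier measured from the separated molecules. The geometry's own level places the saddle point at a barrier of 10.3 kcal/mol at B3LYP-D3(BJ)/def2-SVP in the gas phase, in electronic energy, above the separated molecules. Staying with the same basis set, you meet a barrier of 18.2 kcal/mol at B3LYP/def2-SVP//B3LYP-D3(BJ)/def2-SVP in the gas phase, in electronic energy, above the separated molecules. The next name brings a barrier of 16.2 kcal/mol at ωB97M-V/def2-TZVP//B3LYP-D3(BJ)/def2-SVP in the gas phase, in electronic energy, above the separated molecules. Two levels remain, with one functional and two basis sets. The calculation assigns the first of them a barrier of 16.7 kcal/mol at ωB97X-D/6-311+G(d,p)//B3LYP-D3(BJ)/def2-SVP in the gas phase, in electronic energy, above the separated molecules. The second comes with a barrier of 19.1 kcal/mol at ωB97X-D/def2-TZVP//B3LYP-D3(BJ)/def2-SVP in the gas phase, in electronic energy, above the separated molecules.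

What about the product side of the step? Take the levels in the same order. The geometry's own level has a reaction energy of -17.1 kcal/mol at B3LYP-D3(BJ)/def2-SVP in the gas phase, in electronic energy, between the separate, relaxed molecules of the two sides. Its neighbour on the same basis set has a reaction energy of -9.5 kcal/mol at B3LYP/def2-SVP//B3LYP-D3(BJ)/def2-SVP in the gas phase, in electronic energy, between the separate, relaxed molecules of the two sides. The next name gives a reaction energy of -18.1 kcal/mol at ωB97M-V/def2-TZVP//B3LYP-D3(BJ)/def2-SVP in the gas phase, in electronic energy, between the separate, relaxed molecules of the two sides. The pair that shares one functional gives a reaction energy of -16.2 kcal/mol at ωB97X-D/6-311+G(d,p)//B3LYP-D3(BJ)/def2-SVP in the gas phase, in electronic energy, between the separate, relaxed molecules of the two sides. Its second member stands at a reaction energy of -14.3 kcal/mol at ωB97X-D/def2-TZVP//B3LYP-D3(BJ)/def2-SVP in the gas phase, in electronic energy, between the separate, relaxed molecules of the two sides.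

Back to the saddle point, and to your second question: how far apart are the barriers? Begin with the dispersion term, which has a number of its own. At B3LYP-D3(BJ)/def2-SVP, in electronic energy, the D3(BJ) dispersion term lowers the barrier, counted from the separated molecules, by 7.9 kcal/mol. Now go through the single points in their order. For the next name, with B3LYP-D3(BJ)/def2-SVP as the reference, ωB97M-V/def2-TZVP//B3LYP-D3(BJ)/def2-SVP gives a barrier, counted from the separated molecules, that is 5.9 kcal/mol higher, in electronic energy in the gas phase. For the first basis set of the pair, with B3LYP-D3(BJ)/def2-SVP as the reference, ωB97X-D/6-311+G(d,p)//B3LYP-D3(BJ)/def2-SVP gives a barrier, counted from the separated molecules, that is 6.4 kcal/mol higher, in electronic energy in the gas phase. For the second, with B3LYP-D3(BJ)/def2-SVP as the reference, ωB97X-D/def2-TZVP//B3LYP-D3(BJ)/def2-SVP gives a barrier, counted from the separated molecules, that is 8.8 kcal/mol higher, in electronic energy in the gas phase.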